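How high is the barrier for `o1[cH:9][cH:5][cH:6][cH:1]1.CC[C:3](C)=[S:8]>>CC[C@@:3]1(C)[C@@H:9]2O[C@@H:1]([CH:6]=[CH:5]2)[S:8]1`, and how much does that number differ from one level of theory to another?

Start with the bonds that have to be made. Two bonds form, C9-C3 and C1-S8. C3-S8 drops to a single bond, C9-C5 and C6-C1 drop to single bonds, and C5-C6 rises to a double bond. Now read the drawing. The five-membered ring has its oxygen between C9 and C1, and C3 carries a methyl and an ethyl group beside its double bond to S8. In the product the oxygen is still bonded to C9 and C1, while C3 and S8 span those same two carbons, so a bicyclic skeleton closes.

As drawn, from left to right, this step is a hetero-Diels-Alder reaction of a diene with a thiocarbonyl compound.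

The saddle point and the minima on both sides were optimised at B3LYP-D3(BJ)/def2-SVP, and every other level here is a single point on those geometries. The saddle point is endo, and the reacting atoms form a ring of six atoms there. Two questions are open. How high is the barrier at the level of the optimisation? And what do the other levels give on the same structures?

The setting, unless another is named: electronic energy, B3LYP-D3(BJ)/def2-SVP, the gas phase, with a barrier measured from the separated molecules.

For the way from the two molecules to the bicyclic product, the calculation gives a barrier of 9.3 kcal/mol at B3LYP-D3(BJ)/def2-SVP in the gas phase, in electronic energy, above the separated molecules. The two sides of the step are separated by a -8.0 kcal/mol reaction energy at B3LYP-D3(BJ)/def2-SVP in the gas phase, in electronic energy, between the separate, relaxed molecules of the two sides.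

Now the other levels, one by one. A new functional and a new basis set come next. Here the calculation arrives at a barrier of 9.2 kcal/mol at PBE0-D3(BJ)/def2-TZVP//B3LYP-D3(BJ)/def2-SVP in the gas phase, in electronic energy, above the separated molecules. Beside it stands a -13.2 kcal/mol reaction energy at PBE0-D3(BJ)/def2-TZVP//B3LYP-D3(BJ)/def2-SVP in the gas phase, in electronic energy, between the separate, relaxed molecules of the two sides. In electronic energy in the gas phase, the change from B3LYP-D3(BJ)/def2-SVP to PBE0-D3(BJ)/def2-TZVP//B3LYP-D3(BJ)/def2-SVP moves the barrier, counted from the separated molecules, by 0.1 kcal/mol: the two values count as about the same.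

Keep that basis set and take another functional. This single point yields a barrier of 13.0 kcal/mol at ωB97M-V/def2-TZVP//B3LYP-D3(BJ)/def2-SVP in the gas phase, in electronic energy, above the separated molecules. With it comes a -11.7 kcal/mol reaction energy at ωB97M-V/def2-TZVP//B3LYP-D3(BJ)/def2-SVP in the gas phase, in electronic energy, between the separate, relaxed molecules of the two sides. In electronic energy in the gas phase, the change from B3LYP-D3(BJ)/def2-SVP to ωB97M-V/def2-TZVP//B3LYP-D3(BJ)/def2-SVP raises the barrier, counted from the separated molecules, by 3.7 kcal/mol.

Last comes a return to the basis set of the optimisation, with a functional of its own. This single point delivers a barrier of 12.4 kcal/mol at ωB97X-D/def2-SVP//B3LYP-D3(BJ)/def2-SVP in the gas phase, in electronic energy, above the separated molecules. Next to it stands a -11.0 kcal/mol reaction energy at ωB97X-D/def2-SVP//B3LYP-D3(BJ)/def2-SVP in the gas phase, in electronic energy, between the separate, relaxed molecules of the two sides. In electronic energy in the gas phase, the change from B3LYP-D3(BJ)/def2-SVP to ωB97X-D/def2-SVP//B3LYP-D3(BJ)/def2-SVP raises the barrier, counted from the separated molecules, by 3.1 kcal/mol.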